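Which bonds have to be made and broken in the step `N#C[C:11]1=[C:3](C#N)[C@H:5]2[CH2:8][CH2:2][C@@H:4]1[CH:1]=[C:7]2C(=O)C(F)(F)F>>N#C[c:11]1[c:3](C#N)[cH:5][c:7](C(=O)C(F)(F)F)[cH:1][cH:4]1.[CH2:8]=[CH2:2]`, and what barrier does it carry?

The step drawn here, read from left to right, is a retro-Diels-Alder loss of an alkene from a bicyclooctadiene to an arene.

The bonds to break are C5-C8 and C4-C2, the two single bonds that tie the saturated bridge to the bridgehead carbons. No pair of atoms that stands apart in the reactant becomes bonded; every bond made here is a gain in order between atoms already joined. C2-C8 rises to a double bond. C5-C3, C5-C7, C11-C4 and C4-C1, all single bonds in the reactant, gain double-bond character. C3-C11 and C1-C7, the two double bonds of the reactant, become ring bonds of the arene.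

The reactant `N#C[C:3]1=[C:11](C#N)[C@H:4]2[CH:1]=[C:7](C(=O)C(F)(F)F)[C@@H:5]1[CH2:8][CH2:2]2` is a bicyclic diene with C5 and C4 as its bridgeheads, each bearing one hydrogen. Three two-carbon bridges join them. In one, C3 stands on C5 and C11 stands on C4, and each of these two carbons carries a cyano group. In another, C7 stands on C5 and carries a trifluoroacetyl group, whose carbonyl carbon bears the trifluoromethyl group, while C1, on C4, bears one hydrogen. The remaining bridge is saturated: C8 on C5 and C2 on C4 are methylene carbons with two hydrogens each.

What is new in `N#C[c:11]1[cH:4][cH:1][c:7](C(=O)C(F)(F)F)[cH:5][c:3]1C#N` is the six-carbon arene ring, in which C5 and C4 are ring carbons with one hydrogen each and no link to C8 or C2. The other product, `[CH2:8]=[CH2:2]`, is ethene, built from C8 and C2 alone.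

Barriers from the reactant at its lowest located minimum, in electronic energy, in the gas phase, on geometries optimised at B3LYP-D3(BJ)/def2-SVP.

This step's barrier reads 32.4 kcal/mol at B3LYP/def2-SVP and 30.9 kcal/mol at B3LYP-D3(BJ)/def2-SVP, a move by -1.5 kcal/mol.

Among the 112 steps of its class computed alike the median move is -1.1 kcal/mol; between -1.5 kcal/mol and -0.8 kcal/mol lie eight of ten: this step lies at the lower edge of that span.

The barrier at B3LYP/def2-SVP with the class's median added came within 0.4 kcal/mol of the barrier at B3LYP-D3(BJ)/def2-SVP in eight of ten or more of these steps: allow for as much on a next step of the class.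

This step's own sum, 31.3 kcal/mol, misses its barrier at B3LYP-D3(BJ)/def2-SVP by 0.4 kcal/mol: within the allowance; taken as it is, the barrier at B3LYP/def2-SVP misses that at B3LYP-D3(BJ)/def2-SVP by 1.5 kcal/mol; this step is one of the 112 steps counted.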